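What can be trusted before any calculation is the drawing, so start there: `Fc1ccc([C:1]#[N+:8][CH2-:4])cc1.C[C@H](Br)[CH:2]=[O:7]>>C[C@H](Br)[C@@H:2]1[C:1](c2ccc(F)cc2)=[N:8][CH2:4][O:7]1`. C1 carries a fluorophenyl ring and is bound to N8, and C4 is a methylene end on N8. On the other molecule, C2 is the aldehyde carbon, doubly bound to O7 and joined to a carbon that bears bromine and a methyl group. Partner A is `[CH2-:4][N+:8]#[C:1]c1ccc(F)cc1`, which bears C1, C4 and N8, and partner B is `C[C@H](Br)[CH:2]=[O:7]`, which bears C2 and O7. As drawn, from left to right, this step is a 1,3-dipolar cycloaddition of a nitrile ylide to a carbonyl group. Two bonds form, C1-C2 and C4-O7, while C2-O7 drops to a single bond and C1-N8 drops from a triple to a double bond. The product as drawn holds a five-membered ring. The drawing leaves the rest open. Do the two new bonds advance in step? Which partner gives electrons? How high is the barrier, and where does the step end?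

Take the geometry first, since a claim about timing needs distances. The saddle point shows lengths of 2.11 Å for C1-C2 and 2.40 Å for C4-O7 at the transition state. The path ends with a C1-C2 distance of 1.53 Å at the product end of the path and a C4-O7 distance of 1.43 Å. Distances alone do not measure progress, so bond orders have to be brought in. Charges are IAO charges and bond orders are Wiberg bond orders in the IAO basis, at B3LYP-D3(BJ)/def2-SVP. C1-C2 has covered 36% of the way to its product bond order at the transition state, and C4-O7 has covered 16% of the way to its product bond order. Along the path C4-O7 lags behind C1-C2. And the bonds that lose order? The saddle point has a C2-O7 bond order of 1.57 at the transition state and a C4-N8 bond order of 1.61. C4-N8 is drawn as a single bond on both sides, but in the ylide it has partial double-bond character, which it loses as the ring forms. The transition state is early, and the path runs in one stage.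

Now the question of electrons. Partner A has given up 0.30 e of charge at the transition state, and partner B has taken up 0.30 e of charge at the transition state. Which pairing of frontier orbitals has the narrower gap? The gap from the HOMO of partner A to the LUMO of partner B at B3LYP-D3(BJ)/def2-SVP, 3.9 eV, is smaller than the gap from the HOMO of partner B to the LUMO of partner A at B3LYP-D3(BJ)/def2-SVP, 5.8 eV.

Energies come next, and their convention must be clear: barriers are counted from the separated molecules; unless something else is named they are given in electronic energy, in the gas phase, at ωB97M-V/def2-TZVP//B3LYP-D3(BJ)/def2-SVP. What does it cost to bend each partner into shape? Partner A takes an electronic distortion energy of partner A of 10.1 kcal/mol at B3LYP-D3(BJ)/def2-SVP in the gas phase. Partner B takes an electronic distortion energy of partner B of 11.1 kcal/mol at B3LYP-D3(BJ)/def2-SVP in the gas phase. Against this stands an electronic interaction energy of -26.0 kcal/mol between the two distorted partners at the transition state at B3LYP-D3(BJ)/def2-SVP in the gas phase.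

How high, then, is the barrier? The calculation arrives at a -2.7 kcal/mol barrier in electronic energy above the separated molecules at ωB97M-V/def2-TZVP//B3LYP-D3(BJ)/def2-SVP in the gas phase. The same saddle point carries a 3.7 kcal/mol barrier in electronic energy above the complex of the two partners at ωB97M-V/def2-TZVP//B3LYP-D3(BJ)/def2-SVP in the gas phase. The minus sign means that the saddle point lies below the separated molecules, which first bind to a complex 6.4 kcal/mol below them. Where does the step end? The two sides are separated by a reaction energy in electronic energy between the separate, relaxed molecules of the two sides at ωB97M-V/def2-TZVP//B3LYP-D3(BJ)/def2-SVP in the gas phase that comes to -64.5 kcal/mol.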